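`[CoH:5]<-1(<-[C-]#[O+])(<-[CH:2](COc2c(C(=O)c3cnccc3)cc(cc2)Br)=[CH2:4]1)(<-[C-]#[O+])<-[C-:3]#[O+]`

Next to the cobalt atom Co5 sit the hydride H5 and the side-on alkene C2-C4, and C2 carries a methylene group that ends in an aryl ether: `[CoH:5]<-1(<-[C-]#[O+])(<-[CH:2](COc2c(C(=O)c3cnccc3)cc(cc2)Br)=[CH2:4]1)(<-[C-]#[O+])<-[C-:3]#[O+]>>[Co:5]([CH2:4][CH2:2]COc1c(cc(Br)cc1)C(=O)c1cnccc1)(<-[C-:3]#[O+])(<-[C-]#[O+])<-[C-]#[O+]`. An arrow shows a ligand atom that lends electrons to the metal, and arrows from neighbouring carbons stand together for one side-on hold. The ligands on Co5 at the start include three carbon monoxide ligands. The aryl ether is a benzene ring with bromine para to the ether oxygen and, on the ring carbon beside that oxygen, a ketone whose other side is a pyridine ring, attached meta to its nitrogen. The ketone, the pyridine nitrogen, the ether oxygen and the bromine stay unattached to Co5 in both drawings, and the whole substituent on C2 rides along unchanged. The atoms in motion are H5, C2 and C4. What happens here is an insertion of an alkene into a cobalt-hydrogen bond that gives the linear alkyl. C2-H5 forms while Co5-H5 and Co5-C2 turn into an agostic contact. In the drawn end, C4 is a methylene group bonded to Co5, C2 is a methylene group bearing the former H5, and the carbonyl ligands, C3 among them, remain on Co5. Behind structures and energies stands a neural network potential named OrbMol v2; OrbMol v2 approximates ωB97M-V/def2-TZVPD, and a small network trained at this level on like steps corrected both geometries and energies.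

The drawing leaves several matters open. How does the alkene lie at the start? The alkene starts lined up with the bond from Co5 to H5. Which ligand stands across from H5, and does it stay there? On Co5, C3 starts opposite H5, and at the end it stands beside H5. Does Co5 hold anything in the final form beyond the drawn bonds? Though it is not drawn, at the end H5 and C2 are still held by Co5, an agostic contact. What spin does the complex carry, and which ligand arrangements enter? The complex was treated as a singlet throughout, and one arrangement of the ligands was computed.

The shape at the three points comes next, beginning with H5, the atom in transit. Co5-H5 measures 1.50 Å at the top of the barrier, against 1.48 Å in the starting form and 1.76 Å in the final form. C2-H5 runs from 1.64 Å at the top of the barrier to 1.17 Å in the final form. Two angles describe the saddle point around this atom. The angle Co5-H5-C2 is 86° at the top of the barrier, and at the top of the barrier the angle C4-Co5-H5 comes to 89°. The alkene carbons carry the second part of the account. C2-C4 runs from 1.36 Å in the starting form to 1.40 Å at the top of the barrier and to 1.50 Å in the final form. At the top of the barrier Co5-C2 measures 2.13 Å; it is 2.20 Å in the starting form and 2.23 Å in the final form, and at the top of the barrier Co5-C4 is 2.08 Å, in the final form 1.96 Å.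

The energies end the walk. Gas-phase electronic energy is meant, measured from the first minimum. The step takes a climb of 2.4 kcal/mol to the saddle point. The barrier comes from one initial conformer. The step ends 6.5 kcal/mol below its start, which leaves a return barrier of 8.9 kcal/mol. In one direction, forward or back, the barrier is near the error of the method. Zero-point energy is left out of the electronic energies, and a hydrogen moves in this step. No other reactive group of the molecule was tried. Just this one step of the cycle was calculated. The calculation did not choose which carbon ends on cobalt; the drawing set it.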